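The azide `Fc1ccc([N:3]=[N+:8]=[N-:5])cc1` has two reacting ends. N3 carries the fluorophenyl ring, N5 is the free end of the chain, and N8 stands between them. The alkene `C[Se][CH:1]=[CH2:4]` has two reacting carbons as well. C1 carries a methyl group through a selenium atom, and C4 is a plain methylene end with two hydrogens and no substituent.

Which ends can meet? Each nitrogen end must bond to one alkene carbon, and that leaves two pairings. On the path named substituted carbon at terminal nitrogen, drawn as `Fc1ccc([N:3]=[N+:8]=[N-:5])cc1.C[Se][CH:1]=[CH2:4]>>C[Se][C@H:1]1[N:5]=[N:8][N:3](c2ccc(F)cc2)[CH2:4]1`, N3-C4 and N5-C1 form. On the path named substituted carbon at substituted nitrogen, drawn as `Fc1ccc([N:3]=[N+:8]=[N-:5])cc1.C[Se][CH:1]=[CH2:4]>>C[Se][C@@H:1]1[N:3](c2ccc(F)cc2)[N:8]=[N:5][CH2:4]1`, N3-C1 and N5-C4 form. Each path makes two new bonds, and in each the reacting atoms form a ring of five atoms. In both drawn products C1-C4 drops to a single bond, and N3-N8 drops to a single bond as well.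

Which pairing should come with the lower barrier? The forecaster reasoned that the methylseleno group would act as a donor and make the alkene electron-rich. It reasoned that the nucleophilic character would concentrate on C4. The forecaster thought that the fluorophenyl azide would be the electrophilic partner, with the large lobe of its empty orbital on N5. The forecaster judged that C4 should pair with N5 and that C1 would then bond to N3. The aryl ring and the methylseleno group would then stand on adjacent ring atoms, and the forecaster reasoned that this would eat into the electronic preference. The forecaster expected that the substituted carbon at substituted nitrogen path would have the lower barrier, by a moderate margin.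

Unless the sentence names something else, read every energy as electronic energy at ωB97M-V/def2-TZVP on geometries from B3LYP-D3(BJ)/def2-SVP in the gas phase and every barrier as measured from the separated molecules. On the order of the two barriers, the blind forecast that the substituted carbon at substituted nitrogen path would have the lower barrier holds: the barrier in electronic energy above the separated molecules at ωB97M-V/def2-TZVP//B3LYP-D3(BJ)/def2-SVP in the gas phase on the substituted carbon at substituted nitrogen path, 19.8 kcal/mol, is lower than that on the substituted carbon at terminal nitrogen path, 21.1 kcal/mol. The blind forecast of 2.5 kcal/mol for the gap by which the substituted carbon at substituted nitrogen path would lie below the other, both barriers taken in electronic energy above the separated molecules at ωB97M-V/def2-TZVP//B3LYP-D3(BJ)/def2-SVP in the gas phase, came out 1.2 kcal/mol too large, which counts as a hit.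

What do the two saddle points look like? Bond orders are Wiberg bond orders in the IAO basis, at B3LYP-D3(BJ)/def2-SVP. Take the pairing of C4 with N3 and of C1 with N5. The saddle point shows N3-C4 at 2.11 Å and N5-C1 at 2.16 Å at the transition state of the substituted carbon at terminal nitrogen path. At the transition state of the substituted carbon at terminal nitrogen path, N3-C4 and N5-C1 are about equally far along.

Now the other pairing, C1 with N3 and C4 with N5. Its saddle point shows N3-C1 at 2.26 Å and N5-C4 at 2.04 Å at the transition state of the substituted carbon at substituted nitrogen path. N5-C4 is further along than N3-C1 at the transition state of the substituted carbon at substituted nitrogen path.

How even is the bond making on each path? Side by side, the synchronicity at the transition state of the substituted carbon at terminal nitrogen path, 0.99, is larger than that at the transition state of the substituted carbon at substituted nitrogen path, 0.77. How far have the forming bonds come? The mean share of their change in bond order that the two forming bonds have made at the transition state of the substituted carbon at substituted nitrogen path, 35%, and that at the transition state of the substituted carbon at terminal nitrogen path, 35%, are about the same, and the transition state is early in both paths.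

With the geometries set out, the two barriers return. The substituted carbon at substituted nitrogen path is favoured over the substituted carbon at terminal nitrogen path, of the paths computed. Put as a gap, the barrier in electronic energy above the separated molecules at ωB97M-V/def2-TZVP//B3LYP-D3(BJ)/def2-SVP in the gas phase of the substituted carbon at terminal nitrogen path lies 1.3 kcal/mol above that of the substituted carbon at substituted nitrogen path.

What of the two products? The reaction energy in electronic energy between the separate, relaxed molecules of the two sides at ωB97M-V/def2-TZVP//B3LYP-D3(BJ)/def2-SVP in the gas phase on the substituted carbon at substituted nitrogen path, -31.5 kcal/mol, and that on the substituted carbon at terminal nitrogen path, -30.9 kcal/mol, are about the same. The method behind the geometries has barriers of its own: the barrier in electronic energy above the separated molecules at B3LYP-D3(BJ)/def2-SVP in the gas phase on the substituted carbon at substituted nitrogen path, 12.8 kcal/mol, is lower than that on the substituted carbon at terminal nitrogen path, 15.1 kcal/mol.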